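Look at the bonds that have to change in this reaction: `COc1ccccc1[N+:9](=[CH2:6])[CH-:2]/[CH:10]=[CH:3]\[CH3:8]>>COc1ccccc1[N:9]([CH3:6])/[CH:2]=[CH:10]\[CH:3]=[CH2:8]`. H8-C6 has to form and H8-C8 has to break. As drawn, from left to right, this step is a [1,6] shift of hydrogen from a methyl group, cis to the dipole on the far carbon of the vinyl group, to the methylene end of a vinyl azomethine ylide, giving an N-methyl-1-aminodiene.

Now read the structures with me. Where does H8 start? On C8, the methyl carbon at the far end of the chain C2, C10, C3, C8. Where does it land? On C6, the methylene carbon joined to N9. The reactant carries a formal positive charge on N9 and a formal negative charge on C2, and the product carries neither. What else has to change as drawn? N9-C6 drops to a single bond, C10-C2 rises to a double bond, C3-C10 drops to a single bond, and C8-C3 rises to a double bond.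

So what do you want to ask of this step? How high is its barrier? From which starting point do you count it? And how far does that number move when you change the level or the medium?

One convention comes before any number: what follows is electronic energy at ωB97M-V/def2-TZVP on geometries from B3LYP-D3(BJ)/def2-SVP in the gas phase, with each barrier counted from the reactant at its lowest located minimum, wherever nothing else is named. On that footing, the shift of H8 faces a 7.2 kcal/mol barrier in electronic energy above the reactant at its lowest located minimum at ωB97M-V/def2-TZVP//B3LYP-D3(BJ)/def2-SVP in the gas phase.

Is that the one way to count? Take the minimum at the reactant end of the path as your starting point, and the same saddle point carries a 5.0 kcal/mol barrier in electronic energy above the minimum at the reactant end of the path at ωB97M-V/def2-TZVP//B3LYP-D3(BJ)/def2-SVP in the gas phase.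

Now keep the structures and change the level. One set of structures, the saddle point and the minima on both sides as optimised at B3LYP-D3(BJ)/def2-SVP, gives a barrier in electronic energy above the reactant at its lowest located minimum in the gas phase of 4.8 kcal/mol at B3LYP-D3(BJ)/def2-SVP, 7.4 kcal/mol at B3LYP-D3(BJ)/def2-TZVP, 6.6 kcal/mol at M06-2X/6-311+G(d,p), 7.5 kcal/mol at M06-2X/def2-TZVP and 7.2 kcal/mol at ωB97M-V/def2-TZVP.

How far does each step away from the level of the geometries carry you? Begin with the basis on the same functional: from B3LYP-D3(BJ)/def2-SVP to B3LYP-D3(BJ)/def2-TZVP//B3LYP-D3(BJ)/def2-SVP the barrier, counted from the reactant at its lowest located minimum, rises by 2.6 kcal/mol; both barriers are in electronic energy in the gas phase. Now change the functional as well: from B3LYP-D3(BJ)/def2-SVP to M06-2X/6-311+G(d,p)//B3LYP-D3(BJ)/def2-SVP the barrier, counted from the reactant at its lowest located minimum, rises by 1.8 kcal/mol; both barriers are in electronic energy in the gas phase. Then comes the last of these comparisons: from B3LYP-D3(BJ)/def2-SVP to M06-2X/def2-TZVP//B3LYP-D3(BJ)/def2-SVP the barrier, counted from the reactant at its lowest located minimum, rises by 2.7 kcal/mol; both barriers are in electronic energy in the gas phase.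

What happens when you surround the molecule with a continuum? You have four comparisons to read. Start here: the barrier, counted from the reactant at its lowest located minimum, moves by 0.9 kcal/mol on the way from the gas phase into a conductor-like polarizable continuum model of acetonitrile, at B3LYP-D3(BJ)/def2-SVP, in electronic energy: the two values count as about the same. Staying with that solvent, the barrier, counted from the reactant at its lowest located minimum, moves by 0.7 kcal/mol on the way from the gas phase into the SMD (solvation model based on density) continuum model of acetonitrile, at B3LYP-D3(BJ)/def2-SVP, in electronic energy: the two values count as about the same. Turn to the other solvent, and the barrier, counted from the reactant at its lowest located minimum, moves by 0.5 kcal/mol on the way from the gas phase into a conductor-like polarizable continuum model of toluene, at B3LYP-D3(BJ)/def2-SVP, in electronic energy: the two values count as about the same. Last of all, the barrier, counted from the reactant at its lowest located minimum, moves by 0.2 kcal/mol on the way from the gas phase into the SMD (solvation model based on density) continuum model of toluene, at B3LYP-D3(BJ)/def2-SVP, in electronic energy: the two values count as about the same.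

Where does the step lead? It leads to `[CH2:8]=[CH:3]/[CH:10]=[CH:2]\[N:9]([CH3:6])c1ccccc1OC`, with the former H8 now on C6. The step has a -28.7 kcal/mol reaction energy in electronic energy between the minima at the two ends of the path at ωB97M-V/def2-TZVP//B3LYP-D3(BJ)/def2-SVP in the gas phase. It also shows a -25.3 kcal/mol reaction energy in electronic energy between the minima at the two ends of the path at B3LYP-D3(BJ)/def2-SVP in the gas phase.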